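`N#Cc1cccc(/[C:5](=[CH:6]/[CH:1]=[CH2:2])[CH:7]=[CH2:4])c1>>N#Cc1cccc([C:5]2=[CH:7][CH2:4][CH2:2][CH:1]=[CH:6]2)c1`

`COC/[C:5](=[CH:6]/[CH:1]=[CH2:2])[CH:7]=[CH2:4]>>COC[C:5]1=[CH:7][CH2:4][CH2:2][CH:1]=[CH:6]1`

One class holds both reactions shown: taken from left to right as drawn, either one is a 6 pi electrocyclic ring closure.

The one change between the two structures is the group on C5: a 3-cyanophenyl group in the 3-cyanophenyl member, a methoxymethyl group in the methoxymethyl member. The first is bonded to C5 through a benzene ring carbon, with the cyano group meta to that carbon; the second is bonded through a methylene carbon that carries the ether oxygen and its methyl group. On the left-hand side of each reaction stands one open-chain triene. Its chain runs from the methylene end C2 through C1, C6, C5 and C7 to the methylene end C4, with double bonds at C2-C1, C6-C5 and C7-C4. On the right-hand side stands one six-membered ring made of these same six carbons, with two double bonds in the ring. The new bond of the right-hand side is C2-C4, a single bond between the two methylene ends, and it closes the ring. C2-C1, C6-C5 and C7-C4 each drops to a single bond, while C1-C6 and C5-C7 each rises to a double bond. On both sides the group sits on C5, an atom whose bonds change. C7 lies between C5 and C4, and C6 and C1 lie between C5 and C2.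

Which member has the lower, that is the more negative, reaction energy is said only for differences above 1.0 kcal/mol; gas phase and electronic energy are common to the four reaction energies; for both members the reaction energy is taken between the reactant and the product, each at its lowest located minimum, right-hand side less left-hand side; the same structures, those optimised at B3LYP-D3(BJ)/def2-SVP, are used at both levels.

Taken at B3LYP/def2-SVP, the reaction energy is -18.1 kcal/mol in the 3-cyanophenyl member's case and -16.7 kcal/mol in the methoxymethyl member's; the difference comes to 1.4 kcal/mol, and the lower value belongs to the 3-cyanophenyl member.

At B3LYP-D3(BJ)/def2-SVP the 3-cyanophenyl member shows a reaction energy of -18.8 kcal/mol, the methoxymethyl member one of -17.6 kcal/mol; the 3-cyanophenyl member's reaction energy is the lower of the two, by 1.2 kcal/mol.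

The difference, the methoxymethyl member's reaction energy less the 3-cyanophenyl member's, is what a formal exchange would cost or give: the methoxymethyl member's reaction forwards together with the 3-cyanophenyl member's backwards.

Between B3LYP/def2-SVP and B3LYP-D3(BJ)/def2-SVP the shifts in reaction energy are -0.7 kcal/mol for the 3-cyanophenyl member, -0.9 kcal/mol for the methoxymethyl member; with its sign, the difference is +1.4 kcal/mol before and +1.2 kcal/mol after the change, 0.2 kcal/mol apart.

From 97 reactions of this class 146 pairs were formed and counted: signs aside, the median is 0.8 kcal/mol for a reaction energy's shift and 0.3 kcal/mol for a difference's change, and 1.0 kcal/mol bounds the change in eight pairs out of ten; a lower member can be named at B3LYP/def2-SVP in 98 pairs: at B3LYP-D3(BJ)/def2-SVP the same member is lower in 95, the other in none, and the call is too close in 3; this pair was itself counted for the class.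

Given a further pair from this class, the difference at B3LYP-D3(BJ)/def2-SVP can be put equal to the one at B3LYP/def2-SVP, a rule that is off by 1.0 kcal/mol or less eight times out of ten; in 95 of the 98 ranked pairs the lower member stays the same; single reaction energies are shifted at least twice as much, 0.8 kcal/mol against 0.3 kcal/mol in the median; what is measured is the change of level, not the error of either level.

In this pair the difference changes by 0.2 kcal/mol, within the rule's 1.0 kcal/mol; and the 3-cyanophenyl member keeps the lower reaction energy from B3LYP/def2-SVP to B3LYP-D3(BJ)/def2-SVP.

How often such an estimate holds was counted on some computed cases of the class; for further cases it may hold less often.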